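Which bonds change in this step, and what does its barrier at two levels of calculation say for a next step of its class? The step is `C[C:6]1=[C:8](c2cccc([N+](=O)[O-])c2)[CH2:3]O[CH2:1]1>>C[c:6]1[c:8](-c2cccc([N+](=O)[O-])c2)[cH:3]o[cH:1]1.[H][H]`, with a methyl group on C6 and a meta-nitrophenyl group on C8, and these two carbons stand next to the methylene carbons C1 and C3. As drawn, from left to right, this step is a loss of dihydrogen from a five-membered ring (a 1,4-elimination across the ring).

The ring of the reactant holds four carbons and one oxygen. The oxygen is bonded to C1 and C3, and each of these two carbons carries two hydrogens, with H1 on C1 and H3 on C3 as the two that react. C1 is bonded to C6 and C3 is bonded to C8, and C6 and C8 share the one carbon-carbon double bond of the ring. The two reacting hydrogens therefore stand on carbons that are linked through the ring oxygen. The nitro group sits on the phenyl ring in the meta position to the bond to C8, drawn with a positive nitrogen and a negative oxygen, and the molecule as a whole carries no net charge.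

Two bonds break, C1-H1 and H3-C3, and one bond forms, H3-H1, which leaves as a separate molecule of dihydrogen. C6-C1 rises to a double bond, C3-C8 rises to a double bond, and C8-C6 drops to a single bond. What is new in the product is a furan ring, in which C1 and C3 each bear one hydrogen.

The geometries come from B3LYP-D3(BJ)/def2-SVP; the barriers, electronic energies in the gas phase, count from the reactant at its lowest located minimum. This step's barrier is 52.4 kcal/mol at B3LYP/def2-SVP and 51.1 kcal/mol at B3LYP-D3(BJ)/def2-SVP: it moves by -1.3 kcal/mol. That move has a median of -1.5 kcal/mol in its class (149 steps computed alike) and runs from -2.1 kcal/mol to -0.9 kcal/mol in eight of ten: this step lies inside that span. What to allow for on a next step of this class computed alike: 0.6 kcal/mol around the barrier at B3LYP/def2-SVP with the class's median added, as in eight of ten or more of these steps. Held against this step: the sum, 50.9 kcal/mol, lies 0.2 kcal/mol from the barrier at B3LYP-D3(BJ)/def2-SVP, 51.1 kcal/mol: inside the allowance.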